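Which carbon of the ring double bond in `O=C1CC[CH:1]=[C:9]1Br` takes up the oxygen of `C=C[C:5]#[N+:4][O-:8]`: C9, which bears the bromine, or C1, which bears a hydrogen?

The structures set out the choice. The open-chain partner has a three-atom unit, C5, N4 and O8, with a vinyl group on C5, a formal positive charge on N4 and a formal negative charge on O8. The cyclic partner is a five-membered ring ketone. In it, C9 is bonded to the carbonyl carbon and to bromine, while C1 is bonded to a ring methylene group. C5 and O8 are the two ends of the three-atom unit, and C1 and C9 are the two ends of the ring double bond, and these ends can be paired in two ways.

On path 1, C5 bonds to C1 and O8 bonds to C9: `C=C[C:5]#[N+:4][O-:8].O=C1CC[CH:1]=[C:9]1Br>>C=C[C:5]1=[N:4][O:8][C@:9]2(Br)C(=O)CC[C@H:1]12`. On path 2 the pairing is crossed, with C5 bonding to C9 and O8 bonding to C1: `C=C[C:5]#[N+:4][O-:8].O=C1CC[CH:1]=[C:9]1Br>>C=C[C:5]1=[N:4][O:8][C@H:1]2CCC(=O)[C@@:9]12Br`. Each path forms two new bonds. In each, C1-C9 drops to a single bond and C5-N4 drops to a double bond. Each product holds a new five-membered ring, built from C5, N4, O8, C1 and C9, which shares C1 and C9 with the old ring. In the product of path 1, `C=C[C:5]1=[N:4][O:8][C@:9]2(Br)C(=O)CC[C@H:1]12`, the bromine-bearing C9 is bonded to O8. In the product of path 2, `C=C[C:5]1=[N:4][O:8][C@H:1]2CCC(=O)[C@@:9]12Br`, the same carbon is bonded to C5, and O8 is bonded to C1.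

The same questions can be put to both paths. How far have the new bonds come at each transition state? How high is each barrier? Do the two new bonds of one path keep pace with each other? And do the two products differ in reaction energy?

Both transition states contain a ring of five reacting atoms. For what follows, by bond order is meant the Wiberg bond order in the IAO basis, at B3LYP-D3(BJ)/def2-SVP. The optimised saddle point on path 1 shows 2.11 Å for C5-C1 and 2.46 Å for O8-C9 at the transition state of path 1. Turning to the bond orders of this structure, the two forming bonds have made 26% of their change in bond order on average. The crossed pairing has its own saddle point, with 2.20 Å for C5-C9 and 2.15 Å for O8-C1 at the transition state of path 2. Here too the bond orders can be read, and the two forming bonds have made 31% of their change in bond order on average.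

Now the heights of the two saddle points, both counted from one common zero. Throughout, energies are given in electronic energy at ωB97M-V/def2-TZVP//B3LYP-D3(BJ)/def2-SVP in the gas phase, unless something else is named, and a barrier is counted from the separated molecules. In the calculation, going from path 2 to path 1 raises the barrier in electronic energy above the separated molecules at ωB97M-V/def2-TZVP//B3LYP-D3(BJ)/def2-SVP in the gas phase by 2.8 kcal/mol, from 11.3 kcal/mol to 14.1 kcal/mol. Of the two routes, path 2 is favoured over path 1, of the paths computed.

What sets the two transition states apart? A first question is where each one stands on the way from the separated molecules to the product, and here the transition state is early in both paths. A second question is how evenly each pair of new bonds is made. A synchronicity compares the two forming bonds of one path, and the synchronicity at the transition state of path 2, 0.96, is larger than that at the transition state of path 1, 0.64. Taking the bonds one at a time, at the transition state of path 1, O8-C9 is less advanced than C5-C1. On the crossed pairing, O8-C1 and C5-C9 are about equally far along at the transition state of path 2.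

The products remain to be compared, each with the bromine-bearing carbon bonded to a different new neighbour. For the two sides of each reaction, the reaction energy in electronic energy between the separate, relaxed molecules of the two sides at ωB97M-V/def2-TZVP//B3LYP-D3(BJ)/def2-SVP in the gas phase on path 2, -45.6 kcal/mol, and that on path 1, -44.9 kcal/mol, are about the same.

A second pair of barriers stands beside those given above: the barrier in electronic energy above the separated molecules at B3LYP-D3(BJ)/def2-SVP in the gas phase on path 2, 6.9 kcal/mol, is lower than that on path 1, 8.3 kcal/mol.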